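The reaction as drawn is `C[C:8]1=[CH:7][C@H:2](c2ccc(C(F)(F)F)cc2)[O:3]1>>C[C:8](/[CH:7]=[CH:2]/c1ccc(C(F)(F)F)cc1)=[O:3]`. Start with what hangs on the reacting atoms in the compound on the left. C8 carries a methyl group and nothing else outside the ring. C7, its neighbour, carries a single hydrogen. C2 carries a hydrogen and a phenyl ring, and that phenyl ring has a trifluoromethyl group at the para position, opposite the carbon joined to C2. O3 has no substituent at all: it is simply the link between C2 and C8. The four atoms O3, C2, C7 and C8 make up a four-membered ring, with a double bond between C8 and C7. So the methyl group sits on an alkene carbon that also bears oxygen, and the aryl group sits on a saturated carbon that also bears oxygen. C2 is the one stereocentre in the molecule, and it is drawn with a defined configuration.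

The step drawn here, read from left to right, is a four-electron ring opening of a 2H-oxete.

Now the bookkeeping, bond by bond. The compound on the right is an open-chain enone, a methyl ketone. O3-C2 breaks, and that is the one bond lost outright. O3-C8 rises to a double bond. That turns C8 into a ketone carbon. C8-C7 drops to a single bond. C7-C2 rises to a double bond. Four bonds change, then, and no bond forms between atoms that were apart: every pair joined among these four atoms in the product is already joined in the reactant.

The substituents stay where they were. The methyl group remains on C8, so the ketone carbon bears that methyl group. C7 and C2 each keep their hydrogen, and no hydrogen moves. The aryl group remains on C2, which is now an alkene carbon. The new alkene is drawn with the E geometry, with the aryl group on C2 and the ketone carbon C8 on C7 across from each other. In the product C2 is no longer a stereocentre, so the configuration drawn on the left leaves no mark on the right. Reading along the chain of the product, the ketone, the alkene and the aryl ring stand in one unbroken row.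

Energies are electronic, at B3LYP-D3(BJ)/def2-SVP in the gas phase, counted from the minimum at the reactant end of the path; how far a bond has come means the share made of its change in Wiberg bond order between the path's two ends. The step has a barrier of 18.7 kcal/mol and a reaction energy of -31.2 kcal/mol. The saddle point has O3-C2 at 1.97 Å (bond order 0.50). At the saddle point the breaking bond has come 48% of its way; its class, 209 steps computed alike, has a median of 48%, with eight of ten from 45% to 57%: this step lies inside that span. Of these steps the half with a reaction energy of -27.6 kcal/mol or under has its saddle points at a median of 48%, the other half at 50%: in this class the two halves do not part clearly; this step is of the more downhill half. Three classes, computed alike and ordered by their median reaction energies, each with that median and, behind it, the median of how far the bonds have come at its saddle points: a 1,3-dipolar cycloaddition of an azomethine ylide to an alkene, 258 steps: -43.0 kcal/mol, 27%; this step's class, 209 steps: -27.6 kcal/mol, 48%; an electrocyclic ring opening of a cyclobutenone to a vinylketene, 632 steps: -1.5 kcal/mol, 59%.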